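Look at the ring of five atoms in which the bonds change, as the reaction is drawn: `C[CH:7]=[N+:1]=[N-:8].c1ccc(N=[C:9]=[S:3])cc1>>C[C@@H:7]1[N:1]=[N:8][S:3]/[C:9]1=N/c1ccccc1`. Walk round it and you meet C7, N1, N8, S3 and C9. The step drawn here, read from left to right, is a 1,3-dipolar cycloaddition of a diazo compound to an isothiocyanate. Partner A is `C[CH:7]=[N+:1]=[N-:8]`, which bears N1, C7 and N8, and partner B is `[S:3]=[C:9]=Nc1ccccc1`, which bears S3 and C9.

Which bonds have to form? Two bonds form, C7-C9 and N8-S3. What else changes in the drawing? C7-N1 drops to a single bond, and C9-S3 drops to a single bond. N1-N8 is drawn double on both sides, with formal charges on N1 and N8 in partner A and none in the product. Now look at what sits next to the reacting atoms. C7 carries a methyl group and one hydrogen. C9 carries the nitrogen that bears the phenyl ring, and that carbon-nitrogen double bond stands outside the ring in the product.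

That leaves you several open questions. Do both new bonds form in a single passage, or does an intermediate lie between? The path runs in one stage.

How long are the forming bonds at the top of the path? The optimised structure has C7-C9 at 1.99 Å and N8-S3 at 2.78 Å at the transition state. For comparison, you find C7-C9 measuring 1.54 Å at the product end of the path and N8-S3 measuring 1.84 Å.

How far has each bond come? Charges are IAO charges and bond orders are Wiberg bond orders in the IAO basis, at B3LYP-D3(BJ)/def2-SVP. The forming bonds carry a C7-C9 bond order of 0.48 at the transition state and an N8-S3 bond order of 0.18. In terms of progress, C7-C9 has made 50% of its change in bond order, and N8-S3 has made 20% of its change in bond order. Which of them moves first? Along the path C7-C9 changes before N8-S3. And the bonds that the partners bring with them? The same structure has a C7-N1 bond order of 1.19 at the transition state, a C9-S3 bond order of 1.58 and an N1-N8 bond order of 2.43.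

Where does this place the structure between reactant and product? This is an early transition state, and the two forming bonds have made 35% of their change in bond order on average at the transition state.

Which partner gives electrons to the other? Begin with the frontier orbitals: the gap from the HOMO of partner A to the LUMO of partner B at B3LYP-D3(BJ)/def2-SVP, 4.3 eV, is smaller than the gap from the HOMO of partner B to the LUMO of partner A at B3LYP-D3(BJ)/def2-SVP, 5.2 eV. Now turn to the charges, where partner A has given up 0.32 e of charge at the transition state, and partner B has taken up 0.32 e of charge at the transition state.

How high is the climb, then? Unless something else is named, an energy here is an electronic energy at ωB97X-D/def2-TZVP on geometries from B3LYP-D3(BJ)/def2-SVP in the gas phase and a barrier is counted from the complex of the two partners. The calculation gives a 20.5 kcal/mol barrier above the complex of the two partners, in electronic energy at ωB97X-D/def2-TZVP//B3LYP-D3(BJ)/def2-SVP in the gas phase. And where does the step end? The path closes with a reaction energy that comes to -9.5 kcal/mol between the minima at the two ends of the path, in electronic energy at ωB97X-D/def2-TZVP//B3LYP-D3(BJ)/def2-SVP in the gas phase.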